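Student: If a paper quotes a barrier for this cycloaddition, how much does that number depend on the level at which it was evaluated?

Tutor: Begin with the bonds. Between the diene `[CH2:7]=[CH:9][CH:8]=[CH2:2]` and its partner `CC(=O)/[CH:4]=[CH:3]/Cl`, C7-C4 forms and C2-C3 forms. Inside the diene, C7-C9 drops to a single bond and C8-C2 drops to a single bond, while C9-C8 rises to a double bond. In the chloro enone, C4-C3 drops to a single bond. C4 carries the acetyl group and C3 carries the chlorine atom, and both keep them in the product `CC(=O)[C@@H:4]1[CH2:7][CH:9]=[CH:8][CH2:2][C@H:3]1Cl`, a cyclohexene.

At the saddle point the reacting atoms form a ring of six atoms, the diene is s-cis and the approach is endo. The saddle point and the minima on both sides were optimised at B3LYP-D3(BJ)/def2-SVP. Each of the other levels is a single point on those geometries.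

Two questions are open. By how much does the barrier differ when one of the other levels replaces the geometry's own? And how high is the barrier at each of them?

Before any energy, the convention: barriers are counted from the separated molecules; unless something else is named they are given in electronic energy, in the gas phase, at B3LYP-D3(BJ)/def2-SVP.

Now the shifts, one family of levels after the other, each with two basis sets. For this saddle point the calculation finds that, set against B3LYP-D3(BJ)/def2-SVP, M06-2X/6-31G(d)//B3LYP-D3(BJ)/def2-SVP raises the barrier, counted from the separated molecules, by 2.0 kcal/mol, both in electronic energy in the gas phase. With the second basis set of that family, set against B3LYP-D3(BJ)/def2-SVP, M06-2X/def2-TZVP//B3LYP-D3(BJ)/def2-SVP raises the barrier, counted from the separated molecules, by 5.4 kcal/mol, both in electronic energy in the gas phase. Turning to the other family, set against B3LYP-D3(BJ)/def2-SVP, ωB97X-D/def2-SVP//B3LYP-D3(BJ)/def2-SVP raises the barrier, counted from the separated molecules, by 4.4 kcal/mol, both in electronic energy in the gas phase. With its other basis set, set against B3LYP-D3(BJ)/def2-SVP, ωB97X-D/6-311+G(d,p)//B3LYP-D3(BJ)/def2-SVP raises the barrier, counted from the separated molecules, by 6.0 kcal/mol, both in electronic energy in the gas phase.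

Then the barriers themselves. The geometry's own level yields a barrier of 10.9 kcal/mol in electronic energy above the separated molecules at B3LYP-D3(BJ)/def2-SVP in the gas phase. The single points come next, in the same order as the shifts. One finds a barrier of 12.9 kcal/mol in electronic energy above the separated molecules at M06-2X/6-31G(d)//B3LYP-D3(BJ)/def2-SVP in the gas phase. After it stands a barrier of 16.3 kcal/mol in electronic energy above the separated molecules at M06-2X/def2-TZVP//B3LYP-D3(BJ)/def2-SVP in the gas phase. The third single point has a barrier of 15.3 kcal/mol in electronic energy above the separated molecules at ωB97X-D/def2-SVP//B3LYP-D3(BJ)/def2-SVP in the gas phase. The fourth comes out as a barrier of 16.9 kcal/mol in electronic energy above the separated molecules at ωB97X-D/6-311+G(d,p)//B3LYP-D3(BJ)/def2-SVP in the gas phase.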